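`O=[N+]([O-])c1ccc([C:4]2=[CH:1][C@@H:8]3[CH:7]=[CH:6][C@H:10]2[C:5](=O)[O:11]3)cc1>>O=[C:5]=[O:11].O=[N+]([O-])c1ccc(-[c:4]2[cH:10][cH:6][cH:7][cH:8][cH:1]2)cc1`

`O=[C:5]1[C@H:10]2[CH:6]=[CH:7][C@@H:8]([O:11]1)[CH:1]=[CH:4]2>>O=[C:5]=[O:11].[cH:10]1[cH:6][cH:7][cH:8][cH:1][cH:4]1`

The two reactions shown share their class: either one, taken from left to right as drawn, is a retro-Diels-Alder loss of carbon dioxide from the bicyclic adduct of a 2-pyrone and an alkyne.

Both the 4-nitrophenyl member and the hydrogen member have one molecule on the left-hand side: a bicyclic molecule with the bridgehead carbons C8 and C10 joined by three bridges of two atoms each. These are C1 and C4 with a double bond between them, C6 and C7 with a double bond between them, and the ester link of C5 and O11, where C5 also carries the carbonyl oxygen. Each right-hand side holds two molecules: carbon dioxide, built from C5, O11 and the carbonyl oxygen, and a benzene ring built from C1, C4, C6, C7, C8 and C10. C10-C5 and C8-O11 break. O11-C5 rises to a double bond. C10-C6, C10-C4, C7-C8 and C8-C1 gain double-bond character in the benzene ring, where C4-C1 and C6-C7, the drawn double bonds of the left-hand side, are ring bonds.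

The one group that changes stands on C4: a 4-nitrophenyl group in the 4-nitrophenyl member, a hydrogen in the hydrogen member. C4 is itself an atom of the ring bonds C4-C1 and C10-C4. It is next to C10, which loses its bond to C5, and C1 stands between it and C8, which loses its bond to O11. On the right-hand side the group is on C4 of the benzene ring.

Lower means more negative or less positive, and a lower member is named only where the two differ by more than 1.0 kcal/mol; the four reaction energies are computed at B3LYP-D3(BJ)/def2-SVP for the gas phase; neither kind of energy has structures of its own: structures and harmonic frequencies are those of B3LYP-D3(BJ)/def2-SVP; a reaction energy is, for both members, the difference between the separate, relaxed molecules of the two sides, left-hand side subtracted from right-hand side; free energy is meant at 298.15 K, with each molecule as an ideal gas at 1 atm; both reactions split one molecule into two; the entropy gained with the new free motion enters only the free energy, with a minus sign.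

The 4-nitrophenyl member has a reaction energy of -48.1 kcal/mol in electronic energy, the hydrogen member one of -50.0 kcal/mol: a difference of 1.9 kcal/mol, and the hydrogen member lies lower.

Taken in free energy, the reaction energy is -61.0 kcal/mol in the 4-nitrophenyl member's case and -61.7 kcal/mol in the hydrogen member's; with a difference of 0.7 kcal/mol no lower member is named.

On paper, the hydrogen member's reaction forwards and the 4-nitrophenyl member's backwards add up to an exchange, whose energy is the hydrogen member's reaction energy less the 4-nitrophenyl member's.

The shifts from electronic energy to free energy are -12.9 kcal/mol (the 4-nitrophenyl member) and -11.7 kcal/mol (the hydrogen member); that takes the difference from -1.9 kcal/mol to -0.7 kcal/mol: a change of 1.2 kcal/mol.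

From 245 reactions of this class 326 pairs were formed and counted: signs aside, the median is 13.4 kcal/mol for a reaction energy's shift and 0.4 kcal/mol for a difference's change, and 0.8 kcal/mol bounds the change in eight pairs out of ten; a lower member is named in electronic energy in 247 pairs; in free energy that member stays lower in 213, gives way in none, and the call is too close in 34; this pair is part of that count.

If the pair is a new one of this class, the difference in free energy can be put equal to the one in electronic energy, a rule that is off by 0.8 kcal/mol or less eight times out of ten; the ranking is kept in 213 of 247 ranked pairs; single reaction energies are shifted at least twice as much, 13.4 kcal/mol against 0.4 kcal/mol in the median; whether the harmonic treatment is right in itself, these counts do not say.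

This pair's own difference changes by 1.2 kcal/mol between the two settings, outside the rule's 0.8 kcal/mol; the ranking that can be given in electronic energy, with the hydrogen member lower, is too close to call in free energy.

How often such an estimate holds was counted on some computed cases of the class; for further cases it may hold less often.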